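Look at what sits around the reacting atoms in `CS[C:6](=[S:3])[O:9][CH2:5][CH2:8]C[Si](C)(C)C>>CS[C:6]([SH:3])=[O:9].C[Si](C)(C)C[CH:8]=[CH2:5]`. C6 carries a methylthio group, a double bond to S3 and a single bond to O9. O9 is bonded to the methylene carbon C5, and C5 to C8, which holds H8 and a trimethylsilylmethyl group. What must change? H8-S3 forms, H8-C8 breaks and C5-O9 breaks, while C8-C5 rises to a double bond, O9-C6 rises to a double bond and C6-S3 drops to a single bond. At the transition state the reacting atoms form a ring of six.

The step drawn here, read from left to right, is a Chugaev elimination.

From the structures alone, one would expect a relaxed cyclic transfer that heating could drive. The forecaster reasoned that the silicon should trim the barrier a little. The forecaster argued that trading a weak carbon-sulfur double bond for a strong carbon-oxygen double bond should be the main drive. It expected the step to release energy on the electronic surface.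

So how high is the barrier? The setting, unless another is named: electronic energy, ωB97M-V/def2-TZVP//B3LYP-D3(BJ)/def2-SVP, the gas phase, with a barrier measured from the reactant at its lowest located minimum. The calculation finds a barrier of 45.1 kcal/mol above the reactant at its lowest located minimum, in electronic energy at ωB97M-V/def2-TZVP//B3LYP-D3(BJ)/def2-SVP in the gas phase. The blind forecast of 32.0 kcal/mol for the barrier in electronic energy above the reactant at its lowest located minimum at ωB97M-V/def2-TZVP//B3LYP-D3(BJ)/def2-SVP in the gas phase came out 13.1 kcal/mol too low.

What happens when you leave the bare electronic energy? The next stop is a barrier of 40.3 kcal/mol above the reactant at its lowest located minimum, in electronic energy with zero-point energy at ωB97M-V/def2-TZVP//B3LYP-D3(BJ)/def2-SVP in the gas phase. Enthalpy comes with a barrier of 40.6 kcal/mol above the reactant at its lowest located minimum, in enthalpy at ωB97M-V/def2-TZVP//B3LYP-D3(BJ)/def2-SVP in the gas phase. The harmonic treatment yields a barrier of 38.8 kcal/mol above the reactant at its lowest located minimum, in free energy (harmonic, 1 atm) at ωB97M-V/def2-TZVP//B3LYP-D3(BJ)/def2-SVP in the gas phase.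

The treatment of low modes after Grimme places each vibration's entropy between that of a harmonic oscillator and that of a free rotor, closer to the rotor the softer the vibration, and keeps zero-point energy and enthalpy harmonic. That treatment yields a barrier of 39.6 kcal/mol above the reactant at its lowest located minimum, in free energy (low modes after Grimme, 1 atm) at ωB97M-V/def2-TZVP//B3LYP-D3(BJ)/def2-SVP in the gas phase. Passing to the other standard state, you get a barrier of 39.6 kcal/mol above the reactant at its lowest located minimum, in free energy (low modes after Grimme, 1 M) at ωB97M-V/def2-TZVP//B3LYP-D3(BJ)/def2-SVP in the gas phase.

Now hold the structures fixed and change the method. Level after level on the same structures (the saddle point and the minima on both sides, from B3LYP-D3(BJ)/def2-SVP), the barrier in electronic energy above the reactant at its lowest located minimum in the gas phase reads 40.1 kcal/mol at B3LYP-D3(BJ)/def2-SVP, 46.4 kcal/mol at M06-2X/6-311+G(d,p), 47.0 kcal/mol at M06-2X/def2-TZVP, 40.3 kcal/mol at PBE0-D3(BJ)/def2-TZVP and 45.1 kcal/mol at ωB97M-V/def2-TZVP.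

What about a continuum around the molecule? The barrier, counted from the reactant at its lowest located minimum, falls by 1.9 kcal/mol on the way from the gas phase into a conductor-like polarizable continuum model of acetonitrile, at B3LYP-D3(BJ)/def2-SVP, in electronic energy. Turning to the other solvent, the barrier, counted from the reactant at its lowest located minimum, moves by 1.0 kcal/mol on the way from the gas phase into a conductor-like polarizable continuum model of toluene, at B3LYP-D3(BJ)/def2-SVP, in electronic energy: the two values count as about the same.

Where does the step lead? The path has a reaction energy of 5.7 kcal/mol between the minima at the two ends of the path, in electronic energy at ωB97M-V/def2-TZVP//B3LYP-D3(BJ)/def2-SVP in the gas phase. The two sides have a reaction energy of 11.7 kcal/mol between the separate, relaxed molecules of the two sides, in electronic energy at ωB97M-V/def2-TZVP//B3LYP-D3(BJ)/def2-SVP in the gas phase. The blind forecast of -7.0 kcal/mol for the reaction energy in electronic energy between the separate, relaxed molecules of the two sides at ωB97M-V/def2-TZVP//B3LYP-D3(BJ)/def2-SVP in the gas phase came out 18.7 kcal/mol too low.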